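Three bonds have to form and two have to break in `O=C1CC[CH:4]=[C:1]1Br.Fc1cc(F)cc([C:7](=[O:9])[O:3][OH:6])c1>>O=C1CC[C@H:4]2[C@:1]1(Br)[O:6]2.Fc1cc(F)cc([C:7]([OH:9])=[O:3])c1`. C4-O6 and C1-O6 form, so O6 ends up joined to both alkene carbons, and C4-C1 drops to a single bond. The bromine stays on C1 from one side of the arrow to the other. On the peracid, O6-H6 and O6-O3 break and H6-O9 forms, which hands H6 over to the carbonyl oxygen O9. C7-O9 drops to a single bond and O3-C7 rises to a double bond, so the peracid leaves as the carboxylic acid `O=C(O)c1cc(F)cc(F)c1`, and the other product is the epoxide `O=C1CC[C@@H]2O[C@]12Br`. The five-membered ring and its ketone are carried through as drawn, and so is the benzene ring with its two fluorines.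

As drawn, from left to right, this step is an epoxidation of an alkene by a peracid (the Prilezhaev reaction).

What I want to know from the calculation is plain. How high is the barrier for this step? How much energy does the step release? And how far do those two numbers differ when the level of theory changes on one set of structures?

The saddle point and the minima on both sides were optimised at B3LYP-D3(BJ)/def2-SVP, and each other level here is a single point on those geometries. Barriers are counted from the separated molecules; unless something else is named they are given in electronic energy, in the gas phase, at B3LYP-D3(BJ)/def2-SVP. For the step as drawn, the calculation has a barrier of 12.9 kcal/mol at B3LYP-D3(BJ)/def2-SVP in the gas phase, in electronic energy, above the separated molecules. Across the whole step there is a -43.8 kcal/mol reaction energy at B3LYP-D3(BJ)/def2-SVP in the gas phase, in electronic energy, between the separate, relaxed molecules of the two sides.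

Now the single points, one level at a time, with that reference kept fixed. I start with the basis set of the geometries, where the step has a barrier of 17.4 kcal/mol at B3LYP/def2-SVP//B3LYP-D3(BJ)/def2-SVP in the gas phase, in electronic energy, above the separated molecules. The same single point carries a -43.6 kcal/mol reaction energy at B3LYP/def2-SVP//B3LYP-D3(BJ)/def2-SVP in the gas phase, in electronic energy, between the separate, relaxed molecules of the two sides. With B3LYP-D3(BJ)/def2-SVP as the reference, B3LYP/def2-SVP//B3LYP-D3(BJ)/def2-SVP gives a barrier, counted from the separated molecules, that is 4.5 kcal/mol higher, in electronic energy in the gas phase.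

Another basis set on the same structures brings a barrier of 16.9 kcal/mol at B3LYP/6-31G(d)//B3LYP-D3(BJ)/def2-SVP in the gas phase, in electronic energy, above the separated molecules. Its energy across the step is a -41.7 kcal/mol reaction energy at B3LYP/6-31G(d)//B3LYP-D3(BJ)/def2-SVP in the gas phase, in electronic energy, between the separate, relaxed molecules of the two sides. With B3LYP-D3(BJ)/def2-SVP as the reference, B3LYP/6-31G(d)//B3LYP-D3(BJ)/def2-SVP gives a barrier, counted from the separated molecules, that is 4.0 kcal/mol higher, in electronic energy in the gas phase.

The third single point gives a barrier of 15.6 kcal/mol at B3LYP-D3(BJ)/def2-TZVP//B3LYP-D3(BJ)/def2-SVP in the gas phase, in electronic energy, above the separated molecules. Beside it stands a -40.7 kcal/mol reaction energy at B3LYP-D3(BJ)/def2-TZVP//B3LYP-D3(BJ)/def2-SVP in the gas phase, in electronic energy, between the separate, relaxed molecules of the two sides. With B3LYP-D3(BJ)/def2-SVP as the reference, B3LYP-D3(BJ)/def2-TZVP//B3LYP-D3(BJ)/def2-SVP gives a barrier, counted from the separated molecules, that is 2.7 kcal/mol higher, in electronic energy in the gas phase.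

Two further levels remain, and each is read the same way. One of them has a barrier of 26.8 kcal/mol at M06-2X/6-31G(d)//B3LYP-D3(BJ)/def2-SVP in the gas phase, in electronic energy, above the separated molecules. With it comes a -50.1 kcal/mol reaction energy at M06-2X/6-31G(d)//B3LYP-D3(BJ)/def2-SVP in the gas phase, in electronic energy, between the separate, relaxed molecules of the two sides. With B3LYP-D3(BJ)/def2-SVP as the reference, M06-2X/6-31G(d)//B3LYP-D3(BJ)/def2-SVP gives a barrier, counted from the separated molecules, that is 13.9 kcal/mol higher, in electronic energy in the gas phase.

The last of the single points has a barrier of 25.7 kcal/mol at ωB97M-V/def2-TZVP//B3LYP-D3(BJ)/def2-SVP in the gas phase, in electronic energy, above the separated molecules. Its figure for the whole step is a -46.5 kcal/mol reaction energy at ωB97M-V/def2-TZVP//B3LYP-D3(BJ)/def2-SVP in the gas phase, in electronic energy, between the separate, relaxed molecules of the two sides. With B3LYP-D3(BJ)/def2-SVP as the reference, ωB97M-V/def2-TZVP//B3LYP-D3(BJ)/def2-SVP gives a barrier, counted from the separated molecules, that is 12.8 kcal/mol higher, in electronic energy in the gas phase.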